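How high is the barrier when this amide turns about its carbon-nitrogen bond, and what does the shape do on the way over? Here is the drawing: `COC(=O)c1c(O)cc(O)c(Cl)c1C[CH2:1][C:7](=[O:2])[NH:4][c:5]1sc(Cl)c[n:6]1`. The step is a turn around the bond from carbon to nitrogen of an N-aryl amide. The moving part is C7-N4, and I want to follow what hangs on each end of it. The source of both geometries and energies is OrbMol v2, a neural network potential. On the carbonyl side, C7 holds O2 and is bonded to C1, a methylene group that runs through another methylene to a benzene ring carrying a methyl ester, hydroxyl groups and a chlorine. That ring sits away from the moving bond, at the far end of the chain. On the nitrogen side, N4 holds H4 and C5, and C5 belongs to a thiazole ring, bonded to the ring nitrogen N6 and to the ring sulfur, with a chlorine on the carbon beside the sulfur. Note to self: H4 and C5 are the pair on N4, while O2 and C1 are the pair on C7.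

The drawing leaves plenty open. Which group faces O2 at each end of the turn? Which way does the pair on N4 pass the carbonyl at the top? Does C7-N4 stretch on the way up, and does N4 keep its bond angles or fold? Does the motion stay on C7-N4 alone, or do the neighbouring bonds join in? And what does the climb cost in each direction?

Start with the torsions. In the first minimum C5 stands on the side of O2, and in the second minimum H4 does. The torsion O2-C7-N4-H4 is about 180° in the first minimum, 75° at the saddle and about 5° in the second minimum. At the saddle point the dihedral angle O2-C7-N4-C5 comes to -60°; it is about 0° in the first minimum and about 180° in the second minimum. At the transition state C5 and H4 straddle the carbonyl plane and lean toward O2.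

Now the bond and its nitrogen. C7-N4 is 1.37 Å in the first minimum, 1.46 Å in the transition state and 1.39 Å in the second minimum. The total of the bond angles around N4 is 360° in the first minimum, about 345° at the saddle and 360° in the second minimum. C7-C1 moves from 1.51 Å in the first minimum to 1.50 Å in the transition state and to 1.51 Å in the second minimum.

On to the neighbours. A turn about C1-C7 comes with the motion, and the group joined through N4-C5 turns as well. In the first minimum the tilt about N4-C5, counted from flat, is about 0°, at the transition state about 35°, in the second minimum about 25°. Just one of the two ways over the top was computed.

Last, the energies. The zero is the starting form, in gas-phase electronic energy, save where noted. The turn needs a 17.7 kcal/mol barrier in electronic energy, and it carries a barrier of 16.8 kcal/mol in free energy (298 K, one atmosphere, low modes after Grimme). The path was traced from one initial conformer. Counted from the start, the final form is 4.7 kcal/mol higher in electronic energy. In free energy at 298 K the end lies at 4.1 kcal/mol against the start. The end form faces a barrier of 13.0 kcal/mol in electronic energy for the way back. OrbMol v2 approximates ωB97M-V/def2-TZVPD.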